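How far along its path does the saddle point of this step lie, and where does that place the step among others of its class? Begin at the reactant end of the path, before any bond has started to change. The reaction as drawn is `C[C@H:3]1[O:7][C:2](=O)[CH2:9][CH:5]=[C:4]1c1cccc([N+](=O)[O-])c1>>C/[CH:3]=[C:4](/c1cccc([N+](=O)[O-])c1)[CH:5]=[CH2:9].O=[C:2]=[O:7]`. As drawn, from left to right, this step is a retro-hetero-Diels-Alder loss of carbon dioxide from a 3,6-dihydro-2-pyranone to a diene.

The reactant is a six-membered ring of five carbon atoms and one oxygen atom, and the ring runs O7, C2, C9, C5, C4, C3 and back to O7. C2 is the carbonyl carbon of the ring's ester group: it bears the carbonyl oxygen outside the ring, and its ring neighbours are O7 and C9. O7 is the ring oxygen, bonded to C2 and C3. C3 is a stereocentre that bears a methyl group and one hydrogen. C4 and C5 share the one carbon-carbon double bond of the ring. C4 has no hydrogen; its substituent is a phenyl ring with a nitro group at the meta position. C5 bears one hydrogen. C9 is a methylene group that stands between C5 and the carbonyl carbon C2.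

Two bonds break in this step, C9-C2 and C3-O7. These are the two ring bonds that tie the ester unit to the four-carbon stretch C3, C4, C5, C9. Once both are broken, the ring is open and two molecules stand in its place. C2 departs with O7 and the carbonyl oxygen as carbon dioxide, and O7-C2 rises to a double bond. In the four-carbon stretch, C4-C3 rises to a double bond, C9-C5 rises to a double bond, and C5-C4 drops to a single bond. The product diene therefore has a methylene end at C9 and a methyl group with one hydrogen on C3, and the nitro-bearing phenyl ring stays on the inner carbon C4. The question now is how far the two breaking bonds have come at the saddle point, and how that stands beside the reaction energy.

How far a bond has come means the share that it has made of its change in Wiberg bond order between the path's two ends; energies are electronic, at B3LYP-D3(BJ)/def2-SVP, in the gas phase, counted from the minimum at the reactant end of the path. 44.5 kcal/mol is the barrier, +2.0 kcal/mol the reaction energy. The saddle point in numbers: C9-C2 1.81 Å (bond order 0.57) and C3-O7 2.19 Å (bond order 0.26). The 409 steps of its class, computed alike, have a median of 53% for how far the two breaking bonds have come at the saddle point, and eight of ten lie between 50% and 56%; here it is 56% on the mean: this step lies at the upper edge of that span, within a point of its end. These steps split at their median reaction energy, -0.4 kcal/mol: the half with the lower reaction energies has its saddle points at a median of 53%, the other half at 54%: within a point of each other: in this class the two halves do not part; this step is of the half with the higher reaction energies. Three classes, computed alike and ordered by their median reaction energies, each with that median and, behind it, the median of how far the bonds have come at its saddle points: a 1,3-dipolar cycloaddition of an azomethine imine to an alkyne, 57 steps: -58.7 kcal/mol, 24%; a loss of carbon dioxide from a beta-lactone ([2+2] cycloreversion to an alkene), 142 steps: -14.7 kcal/mol, 59%; this step's class, 409 steps: -0.4 kcal/mol, 53%. In 0 of every 100 steps of this step's class the bond that stands in C9-C2's place is further along at the saddle point than the one in C3-O7's, in 100 the other way round; in 0 the two are level or no call can be made; in this step C3-O7 is the further along. In this step's class the bonds have come within 3 points of the class's median in eight of ten or more of the steps: so much to allow for on a next step of the class.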